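I read a computed step the way I read a scheme on a colleague's page: what goes in, what comes out, and which bonds have to change. At the reactant end of the path there are two molecules, `C[Si:5]Sc1ccccc1` and `CC[SiH3:6]`, each with all its drawn bonds intact. In the one on the left, Si5 carries two groups: a methyl group and a sulfur atom, and that sulfur carries a phenyl ring. In the other, Si6 carries an ethyl group and three hydrogens, and one of these hydrogens is H6. As drawn, Si5 has no hydrogen on it at all. Written out with the labels, the whole step is `C[Si:5]Sc1ccccc1.CC[SiH3:6]>>CC[SiH2:6][Si@@H:5](C)Sc1ccccc1`.

As drawn, from left to right, this step is an insertion of a silylene into the Si-H bond of a hydrosilane. The silylene in this step bears a group bonded through sulfur on its silicon.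

Now count what has to happen. Three bonds change: Si5-Si6 forms, Si5-H6 forms and Si6-H6 breaks. So H6 leaves Si6 and ends up on Si5, and the two silicon atoms end up joined to each other. In the drawn product, Si5 carries four groups: the methyl group, the sulfur with its ring, the former H6 and Si6. With four different groups on it, Si5 is a stereocentre. Si6 keeps its ethyl group and its other two hydrogens. The drawing stops there, and the rest has to come from the calculation.

Throughout, the level is B3LYP-D3(BJ)/def2-SVP in the gas phase, the energies are given in electronic energy and a barrier is counted from the complex of the two partners, unless something else is named. For the bonds, the charges are IAO charges and the bond orders are of Wiberg's kind, in the IAO basis.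

Look at Si5, Si6 and H6: the point at 1% of the stretch of the path in which the bonds change has an electronic energy at B3LYP-D3(BJ)/def2-SVP in the gas phase of 4.7 kcal/mol above the complex of the two partners, with 2.95 Å for Si5-Si6 (bond order 0.16), 2.07 Å for Si5-H6 (0.18), 1.51 Å for Si6-H6 (0.77).

Where does the transition state lie? The transition state comes at 59% of the stretch of the path in which the bonds change.

How far have the three changing bonds moved at that place? At the transition state the three forming and breaking bonds stand, on average, at 53% of their change in bond order; under 40% counts as early and over 60% as late, so it is central; the per cent of the stretch measures something else, the place on the way.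

And how high does the transition state stand? The calculation gives an 11.6 kcal/mol barrier above the complex of the two partners, in electronic energy at B3LYP-D3(BJ)/def2-SVP in the gas phase, and beside it stands an 8.6 kcal/mol barrier above the complex of the two partners, in electronic energy at ωB97M-V/def2-TZVP//B3LYP-D3(BJ)/def2-SVP in the gas phase. The path runs in one stage.

Turn again to Si5, Si6 and H6: the point at 97% of the stretch of the path in which the bonds change has an electronic energy at B3LYP-D3(BJ)/def2-SVP in the gas phase of 0.5 kcal/mol below the complex of the two partners, with 2.32 Å for Si5-Si6 (bond order 0.92), 1.55 Å for Si5-H6 (0.85), 2.29 Å for Si6-H6 (0.06).

The point at 97% of that stretch is not the path's end: its energy stands 33.1 kcal/mol above the minimum at the product end of the path. The step has a reaction energy of -33.6 kcal/mol between the minima at the two ends of the path, in electronic energy at B3LYP-D3(BJ)/def2-SVP in the gas phase.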